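`C[C@]12C[CH2:7][C@H:9](C1)[O:5]2`

C7-H9 has to form, and C9-H9 and C9-C7 have to break; you read that off this reaction: `C[C@]12C[CH2:7][C@H:9](C1)[O:5]2>>C[C@]1(C[CH3:7])C[C-:9]=[O+:5]1`. Its class: steps of two public data sets, computed anew, in which bonds between the same elements form, break and change their order in the same pattern.

What is the reactant? It is a saturated bicyclic ether with six ring atoms. Two bridgehead carbons are linked by three bridges: a lone oxygen, a lone methylene group and a two-carbon chain. One bridgehead is a quaternary carbon that carries a methyl group. The other bridgehead is C9, and it carries H9. O5 is the oxygen bridge, and C7 is the methylene carbon of the two-carbon chain that is bonded to C9. You can count four neighbours at C9: H9, C7, O5 and the carbon of the one-carbon bridge.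

What has to happen at these atoms? C9-H9 breaks and C7-H9 forms, which takes H9 from C9 over to C7. C9-C7 breaks in the same step, and C9-O5 rises to a double bond.

What is new in the product? The two-carbon chain is now an ethyl group on the quaternary carbon, and C7 is its terminal carbon, with the former H9 as its third hydrogen. One ring of the bicycle remains, with four members: the quaternary carbon, a methylene group, and the carbon and oxygen of the new double bond. C9 bears a formal negative charge and O5 a formal positive charge.

At the saddle point, three of the four named atoms form a ring, and a bond that changes lies outside it.

On geometries from B3LYP-D3(BJ)/def2-SVP throughout: electronic energies in the gas phase, with barriers from the minimum at the reactant end of the path. This step's barrier reads 70.8 kcal/mol at B3LYP/def2-SVP and 70.4 kcal/mol at B3LYP-D3(BJ)/def2-SVP, a move by -0.4 kcal/mol. Its class, 223 steps computed alike, has a median of -0.3 kcal/mol for that change, with eight of ten from -0.6 kcal/mol to +0.2 kcal/mol: this step lies inside that span. Between B3LYP/def2-SVP and B3LYP-D3(BJ)/def2-SVP the class's median move is small, -0.3 kcal/mol: on a next step of this class computed alike it is the allowance that counts: 0.5 kcal/mol around the barrier at B3LYP/def2-SVP with the median added, as in eight of ten or more of these steps. On this step itself 70.8 kcal/mol with the median added gives 70.5 kcal/mol, 0.1 kcal/mol from the 70.4 kcal/mol at B3LYP-D3(BJ)/def2-SVP: within that allowance; without the median added the miss is 0.4 kcal/mol; this step is itself among the 223 steps counted.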